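`N#Cc1cc(S(=O)(=O)Nc2ncns2)ccc1[O:1][c:8]1cc(C(F)(F)F)[n:4][n:7]1-[c:6]1[c:2]([F:3])cc(F)c[cH:5]1`

A pyrazole ring and a fluorinated phenyl ring are joined directly by the bond N7-C6. The pyrazole also carries, through the ether link at O1, a benzene ring with a nitrile group and a sulfonamide, whose nitrogen leads to a thiadiazole ring. A trifluoromethyl group sits on the pyrazole carbon beside N4. The structure reads as follows.

`N#Cc1cc(S(=O)(=O)Nc2ncns2)ccc1[O:1][c:8]1cc(C(F)(F)F)[n:4][n:7]1-[c:6]1[c:2]([F:3])cc(F)c[cH:5]1`

The moving part is N7-C6, and every bond stays intact. The step is a turn around the bond linking two aromatic rings, through the plane. Next to the axis, N4 is bare, C8 bears an ether oxygen, C5 bears a hydrogen and C2 bears a fluorine. At the transition state C8 faces C5 and N4 faces C2. A second flat form, C8 beside C2, was left out.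

The forecaster reasoned that overlap between the nitrogen lone-pair system and the phenyl ring favoured flatness only weakly, leaving the neighbouring groups to set the twist, with the aryloxy substituent at C8 as the main source of crowding. A strong twist at the start seemed likely, as it relieved contact between O1 and the phenyl edge and separated the lone pairs of F3 and N4, while the aryloxy ring could fold over the fluorinated ring and gain some dispersion attraction. The chosen flat form looked the kinder of the pair, for it set small H5 beside O1 and avoided an oxygen-fluorine clash. The O1 to H5 contact was judged tight but partly offset by weak attraction, with the ring angles at C8 free to splay. F3 facing N4 was taken as a further cost, through lone-pair repulsion. Regained conjugation was thought to repay a little and the aryloxy group to swing away, although any stacking was lost, and the forecaster settled on a modest barrier.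

Both energies and geometries were taken from a neural network potential, OrbMol v2. In the first minimum the angle between the two ring planes is about 60°, at the saddle point 1°, in the second minimum about 60°. The forecast of 58° for the twist at the start was about 2° too narrow. At the transition state, where C8 meets C5, O1···H5 is down to 2.11 Å. Where N4 passes C2, the nearest approach is N4···F3 at 2.57 Å. The potential imitates ωB97M-V with def2-TZVPD. N7-C6 is 1.42 Å in the first minimum, 1.43 Å at the saddle point and 1.42 Å in the second minimum. The angle N7-C6-C2 moves from 120° in the first minimum to 122° at the saddle point and to 120° in the second minimum. Numbers mean gas-phase electronic energy, counted from the first minimum, unless said otherwise. The path crosses a saddle point 8.7 kcal/mol above the start in electronic energy. The barrier is that of a single starting conformer. For the barrier in electronic energy the guess came to 5.0 kcal/mol, 3.7 kcal/mol too low. Thermal terms give a free energy barrier of 9.2 kcal/mol at 298 K (low modes treated after Grimme). The end lies 2.8 kcal/mol above the start in electronic energy. In free energy at 298 K the end lies at 2.5 kcal/mol against the start. The energy account closes with 5.9 kcal/mol in electronic energy for the reverse step.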